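The bonds at issue in `C[N@@+:5](c1ccccc1)([CH2:1][C:9]#[CH:8])[O-:4]>>C[N:5](c1ccccc1)[O:4][CH:8]=[C:9]=[CH2:1]` are C8-O4, which forms, and C1-N5, which breaks. The step drawn here, read from left to right, is a [2,3] shift of propargylamine N-oxides to O-allenyl hydroxylamines.

Start with the drawing. N5 carries a formal positive charge and four substituents: a methyl group, a phenyl ring, O4 with its formal negative charge, and the methylene carbon C1. C1 is joined to C9, and C9 is joined by a triple bond to the terminal carbon C8. The chain from O4 through N5, C1 and C9 thus ends at the carbon that has to take up the oxygen. In the product, N5 is formally neutral and keeps the methyl group, the phenyl ring and O4, while O4 sits on C8 of an allene. The drawn triple bond C8-C9 has become a double bond, and C9-C1 rises to a double bond.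

Several questions stand open. How long are the two reacting bonds at the saddle point? Which of them has come further, and where does the saddle point lie between reactant and product? What happens to the charge on C1 and O4? How high is the barrier, and where does the step end?

The calculation locates a saddle point with a single imaginary frequency of 106i cm-1. The optimised structure there has lengths of 2.59 Å for C8-O4 and 2.07 Å for C1-N5 at the transition state. For scale, the reactant end has a C1-N5 distance of 1.53 Å at the reactant end of the path, and the product end has a C8-O4 distance of 1.39 Å at the product end of the path. What does the motion across the saddle point consist of? In that mode, of the stretching of the two forming and breaking bonds in the imaginary mode, C8-O4 makes up 80%.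

By bond order is meant the Wiberg bond order in the IAO basis, by charge the IAO charge, at B3LYP-D3(BJ)/def2-SVP. The saddle point has a C8-O4 bond order of 0.14 at the transition state and a C1-N5 bond order of 0.42. Along the carbon chain it has a C9-C1 bond order of 1.30 and a C8-C9 bond order of 2.64. Measured as progress, C8-O4 has made 13% of its change in bond order, and C1-N5 has made 52% of its change in bond order. Put as a comparison, at the transition state, C8-O4 is less advanced than C1-N5. Taking both bonds into account, the two forming and breaking bonds have made 32% of their change in bond order on average at the transition state, and this is an early transition state.

Now the charges on C1 and O4. The calculation has C1 with a charge of -0.16 e at the reactant end of the path and C1 with a charge of -0.28 e at the transition state. Then comes the oxygen, with O4 with a charge of -0.69 e at the reactant end of the path and O4 with a charge of -0.49 e at the transition state.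

That leaves the energies. The level is ωB97M-V/def2-TZVP//B3LYP-D3(BJ)/def2-SVP in the gas phase, the energies are given in electronic energy and a barrier is counted from the minimum at the reactant end of the path, unless something else is named. In the calculation, on the geometries optimised at B3LYP-D3(BJ)/def2-SVP, the saddle point's and those of the minima on both sides, the barrier in electronic energy above the minimum at the reactant end of the path in the gas phase comes to 10.7 kcal/mol at B3LYP-D3(BJ)/def2-SVP, 15.5 kcal/mol at PBE0-D3(BJ)/def2-TZVP, 19.3 kcal/mol at ωB97X-D/6-311+G(d,p), 17.2 kcal/mol at ωB97X-D/def2-SVP and 21.2 kcal/mol at ωB97M-V/def2-TZVP. The step ends with a -17.9 kcal/mol reaction energy at ωB97M-V/def2-TZVP//B3LYP-D3(BJ)/def2-SVP in the gas phase, in electronic energy, between the minima at the two ends of the path.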